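Start at the reactant end of the path and trust only what can be checked on the drawing. One partner is `[S-][N+]#Cc1ccccc1`, the other is `C#CCO`. With labels, the step as drawn runs `c1ccc([C:6]#[N+:3][S-:1])cc1.OC[C:8]#[CH:5]>>OC[c:8]1[c:6](-c2ccccc2)[n:3][s:1][cH:5]1`.

Check the first partner. A phenyl ring carries C6, and C6 is joined by a triple bond to N3. N3 bears a formal positive charge and is joined to S1, which bears a formal negative charge. Check the second partner. C5 carries a hydrogen and is joined by a triple bond to C8, and C8 carries the hydroxymethyl group. In the product the phenyl ring still stands on C6, the hydroxymethyl group still stands on C8, and C5 keeps its hydrogen.

Two bonds form: C6-C8 and S1-C5. The drawing pairs the carbon end of the first partner with the substituted alkyne carbon, and the sulfur end with the terminal alkyne carbon. The product holds a five-membered ring. Read round that ring and it contains one sulfur, one nitrogen and three carbons. As drawn, from left to right, this step is a 1,3-dipolar cycloaddition of a nitrile sulfide to an alkyne.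

A drawing of C6, C8, S1 and C5 carries no energy and no distance, and neither may be assumed. Everything from here on rests on the calculation, and its terms need stating. Unless something else is named, an energy here is an electronic energy at B3LYP-D3(BJ)/def2-SVP in the gas phase and a barrier is counted from the complex of the two partners. By bond order is meant the Wiberg bond order in the IAO basis.

Where does the transition state lie? The transition state comes at 25% of the stretch of the path in which the bonds change. That figure alone proves little: what separates C6 from C8, and S1 from C5, at that point? At 25% of the stretch of the path in which the bonds change, the electronic energy at B3LYP-D3(BJ)/def2-SVP in the gas phase is 14.1 kcal/mol above the complex of the two partners, with C6-C8 at 2.33 Å (bond order 0.23), S1-C5 at 2.65 Å (0.26).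

How high is that climb, asked of two levels of theory? The calculation finds a 14.1 kcal/mol barrier above the complex of the two partners, in electronic energy at B3LYP-D3(BJ)/def2-SVP in the gas phase. Beside it stands a 16.4 kcal/mol barrier above the complex of the two partners, in electronic energy at ωB97M-V/def2-TZVP//B3LYP-D3(BJ)/def2-SVP in the gas phase.

How is early or late to be judged for this transition state, and which is it? Early or late is judged here by the bond orders: on average the two forming bonds have come 20% of their way at the transition state (early under 40%, late over 60%), which makes it early; the place on the way, in per cent of the stretch, is a second measure. The path has a single stage.

Past the transition state, what do C6-C8 and S1-C5 look like? At 74% of the stretch of the path in which the bonds change, the electronic energy at B3LYP-D3(BJ)/def2-SVP in the gas phase is 30.5 kcal/mol below the complex of the two partners, with C6-C8 at 1.60 Å (bond order 1.01), S1-C5 at 2.18 Å (0.92).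

From the point at 74% of that stretch the energy has 42.6 kcal/mol yet to fall to the minimum at the product end of the path. The computed step shows a reaction energy that comes to -73.1 kcal/mol between the minima at the two ends of the path, in electronic energy at B3LYP-D3(BJ)/def2-SVP in the gas phase.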